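The question is what each molecule of this step is, which bonds are new on the product side, and which are gone. In the drawing, `CS/[C:8](=[CH:6]/C)[O:1][B:4](C)C.C[CH:5]=[O:2]>>CS[C:8]([C@@H:6](C)[C@@H:5](C)[O:2][B:4](C)C)=[O:1]`, C8 carries a methylthio group beside O1, and C6, joined to C8 by a double bond, carries a methyl group and one hydrogen. The step drawn here, read from left to right, is an aldol addition of a boron enolate to an aldehyde over a ring of six in which boron passes from the enolate's oxygen to the aldehyde's. The left side holds two molecules. The enolate `C/[CH:6]=[C:8](\[O:1][B:4](C)C)SC` has B4 on O1, and B4 carries two methyl groups. The aldehyde `C[CH:5]=[O:2]` is acetaldehyde: C5 carries a methyl group and one hydrogen, and it is joined to O2 by a double bond. The right side holds one molecule, `CS[C:8](=[O:1])[C@@H:6](C)[C@@H:5](C)[O:2][B:4](C)C`, a thioester whose C8 carries the methylthio group, O1 and C6, and whose O2 carries B4. The new bond C6-C5 joins the two carbon skeletons, and the new bond B4-O2 links boron to the oxygen of the aldehyde. O1-B4 is lost. C8-O1 rises to a double bond, C6-C8 drops to a single bond, and O2-C5 drops to a single bond. In the product, C5 and C6 are each drawn as stereocentres with a defined configuration. Each reaction energy is taken between the separate, relaxed molecules of the two sides; all energies are electronic energies in the gas phase; both levels are run on one set of geometries, from B3LYP-D3(BJ)/def2-SVP. From B3LYP-D3(BJ)/def2-SVP to B3LYP-D3(BJ)/def2-TZVP this step's reaction energy goes from -39.1 kcal/mol to -32.8 kcal/mol: the reaction energy shifts by +6.3 kcal/mol. In this class, with 54 steps counted, the shift has a median of +4.9 kcal/mol, eight of ten from +3.9 kcal/mol to +5.6 kcal/mol; this step, one of those counted, lies over that span. Given a further step of the class, the reaction energy at B3LYP-D3(BJ)/def2-TZVP is estimated as the one at B3LYP-D3(BJ)/def2-SVP plus 4.9 kcal/mol; the margin is 1.0 kcal/mol, that span's farthest reach from its median; the margin tells how well the one level can stand in for the other in this class, not how accurate either is. Applied to this step, the rule turns -39.1 kcal/mol into -34.2 kcal/mol (plus 4.9 kcal/mol), where B3LYP-D3(BJ)/def2-TZVP gives -32.8 kcal/mol, a gap of 1.4 kcal/mol, outside the margin.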